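In `Fc1ccccc1/[CH:6]=[CH:3]/[CH2:7][Si:8](F)(F)F>>Fc1ccccc1[C@H:6]([CH:3]=[CH2:7])[Si:8](F)(F)F`, Si8-C7 breaks and Si8-C6 forms, while C7-C3 rises to a double bond and C3-C6 drops to a single bond. Reactant and product are isomers, each a three-carbon chain, C6, C3 and C7, hanging from a benzene ring at C6. In the reactant, C6 carries one hydrogen and the ring, and its double bond to C3 is drawn (E). The ring has one fluorine, on the carbon next to the one that holds C6. C3 carries one hydrogen. C7 is a methylene group between C3 and the silicon, with two hydrogens. Si8 carries three fluorines, and its fourth bond goes to C7. No other group sits on the chain. In the product, C6 bears Si8, its hydrogen, the ring and C3, four different groups, and the drawing gives this new stereocentre one fixed configuration. C7 ends the chain as a methylene end with no silicon.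

Of this reaction's class 34 reactions are computed by us and summarised on a card (the numbers of one class's reactions, counted together); each is, as drawn, a 1,3-silyl shift of an allylsilane; these reactions all start from an allylsilane with an (E) group at position 3 and three fluorines on silicon. At ωB97M-V/def2-TZVP//B3LYP-D3(BJ)/def2-SVP in the gas phase, all energies are electronic; a barrier counts from the minimum at the reactant end of the path. The card's barriers have a median of 47.0 kcal/mol; eight of ten lie between 44.6 kcal/mol and 50.2 kcal/mol. The card checks itself: one member is left out and estimated by the median of the rest, and so each in turn; the mean miss is 1.5 kcal/mol, and for 71% of the members the estimate comes within two kcal/mol. The other members' median gives this reaction 47.0 kcal/mol. This reaction's calculated barrier is 46.2 kcal/mol. This barrier lies inside the span in which eight of ten of the card's barriers lie. The estimate stands 0.8 kcal/mol too high, which is smaller than the 1.5 kcal/mol that the card errs by on the mean. At the saddle point, Si8-C6 spans 2.14 Å to 2.20 Å over the card's middle eight tenths, is estimated at 2.18 Å and calculated at 2.20 Å; Si8-C7 spans 2.15 Å to 2.23 Å over the card's middle eight tenths, is estimated at 2.21 Å and calculated at 2.19 Å.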